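What sits on the reacting atoms? The step as drawn is `[CH:1]#[N+:4][CH2-:5].C/[CH:7]=[CH:8]\C1CCCC1>>C[C@@H:7]1[CH2:5][N:4]=[CH:1][C@@H:8]1C1CCCC1`. On the left, C1 carries one hydrogen and a triple bond to N4, N4 bears the formal positive charge, and C5 is a methylene end with the formal negative charge. In the alkene, C7 carries a methyl group and C8 a cyclopentyl ring, drawn cis across their double bond. What has to change? C1-C8 forms, C5-C7 forms, C1-N4 drops to a double bond, and C8-C7 drops to a single bond. The product `C[C@@H]1CN=C[C@@H]1C1CCCC1` is a five-membered ring holding one nitrogen. As drawn, from left to right, this step is a 1,3-dipolar cycloaddition of a nitrile ylide to an alkene.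

How high should the climb be? The forecaster reasoned that two alkyl groups on the alkene would raise its empty orbital and push the barrier up. It reasoned that the unsubstituted ends of the dipole would offset part of that cost. And how much energy should come back? The forecaster argued that two new carbon-carbon sigma bonds should repay the costly dipole. It assumed that the alkyl groups would trim that release slightly.

Before any number, what exactly is being counted? What follows is electronic energy at ωB97M-V/def2-TZVP on geometries from B3LYP-D3(BJ)/def2-SVP in the gas phase, with each barrier counted from the separated molecules, wherever nothing else is named. The calculation finds a 9.7 kcal/mol barrier above the separated molecules, in electronic energy at ωB97M-V/def2-TZVP//B3LYP-D3(BJ)/def2-SVP in the gas phase. The blind forecast of 13.0 kcal/mol for the barrier in electronic energy above the separated molecules at ωB97M-V/def2-TZVP//B3LYP-D3(BJ)/def2-SVP in the gas phase came out 3.3 kcal/mol too high.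

Is electronic energy the whole story? With zero-point energy, the saddle point stands at an 11.2 kcal/mol barrier above the separated molecules, in electronic energy with zero-point energy at ωB97M-V/def2-TZVP//B3LYP-D3(BJ)/def2-SVP in the gas phase. In enthalpy the figure is a 10.4 kcal/mol barrier above the separated molecules, in enthalpy at ωB97M-V/def2-TZVP//B3LYP-D3(BJ)/def2-SVP in the gas phase. Free energy comes next, in the harmonic treatment, as a 24.0 kcal/mol barrier above the separated molecules, in free energy (harmonic, 1 atm) at ωB97M-V/def2-TZVP//B3LYP-D3(BJ)/def2-SVP in the gas phase. How much hangs on the low modes? Treated after Grimme, they give a 23.9 kcal/mol barrier above the separated molecules, in free energy (low modes after Grimme, 1 atm) at ωB97M-V/def2-TZVP//B3LYP-D3(BJ)/def2-SVP in the gas phase.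

The standard state still has to be named. A standard state is the reference concentration or pressure at which every species is counted, for dissolved species a fixed molar concentration in place of a fixed gas pressure. On the molar state, the harmonic figure is a 22.1 kcal/mol barrier above the separated molecules, in free energy (harmonic, 1 M) at ωB97M-V/def2-TZVP//B3LYP-D3(BJ)/def2-SVP in the gas phase. The low-mode figure is a 22.0 kcal/mol barrier above the separated molecules, in free energy (low modes after Grimme, 1 M) at ωB97M-V/def2-TZVP//B3LYP-D3(BJ)/def2-SVP in the gas phase.

And the starting point? The two partners also form a complex at the reactant end of the path, and that minimum is a zero of its own. Counted from it, the calculation has a 12.9 kcal/mol barrier above the complex of the two partners, in electronic energy at ωB97M-V/def2-TZVP//B3LYP-D3(BJ)/def2-SVP in the gas phase. In free energy on the molar state, the same count gives an 18.2 kcal/mol barrier above the complex of the two partners, in free energy (harmonic, 1 M) at ωB97M-V/def2-TZVP//B3LYP-D3(BJ)/def2-SVP in the gas phase.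

Where does the step lead? The separate molecules show a -75.3 kcal/mol reaction energy between the separate, relaxed molecules of the two sides, in electronic energy at ωB97M-V/def2-TZVP//B3LYP-D3(BJ)/def2-SVP in the gas phase. The path shows a -71.0 kcal/mol reaction energy between the minima at the two ends of the path, in electronic energy at ωB97M-V/def2-TZVP//B3LYP-D3(BJ)/def2-SVP in the gas phase. The geometry level shows a -63.3 kcal/mol reaction energy between the minima at the two ends of the path, in electronic energy at B3LYP-D3(BJ)/def2-SVP in the gas phase. The blind forecast of -55.0 kcal/mol for the reaction energy in electronic energy between the separate, relaxed molecules of the two sides at ωB97M-V/def2-TZVP//B3LYP-D3(BJ)/def2-SVP in the gas phase came out 20.3 kcal/mol too high.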